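In `Fc1c(F)c(F)c([CH2:5]/[CH:4]=[CH:1]\[CH:2]=[CH2:6])c(F)c1F` the carbon C5 is a methylene group. It carries the hydrogen H5, the pentafluorophenyl ring and the chain carbon C4. From C4 the chain runs through C1 and C2 to the terminal methylene carbon C6, with double bonds drawn at C4-C1 and C2-C6.

What has to change to reach `Fc1c(F)c(F)c(/[CH:5]=[CH:4]\[CH:1]=[CH:2]/[CH3:6])c(F)c1F`? H5-C5 breaks and H5-C6 forms. C5-C4 rises to a double bond, and so does C1-C2. C4-C1 drops to a single bond, and so does C2-C6. C6 ends as a methyl group, and the double bond at C5 now stands next to the ring.

How high would one put the climb from the structures alone? The forecaster pictured a hydrogen passing over the diene in one cyclic move, and it reasoned that no separation of charge would be needed. It expected the cost to be mainly that of the unsubstituted pentadiene shift. The forecaster argued that the ring would stabilise the transition state by conjugation, and that the fluorines would make the hydrogen on C5 easier to loosen. The barrier should therefore lie somewhat below that of the parent.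

What of the energy between the two sides? The forecaster reasoned that the new double bond would gain delocalisation by conjugating with the ring. It thought that the cis arrangement of the product would take back part of this gain, so that the step should release only some energy.

An energy needs its convention: what follows is electronic energy at ωB97M-V/def2-TZVP on geometries from B3LYP-D3(BJ)/def2-SVP in the gas phase wherever nothing else is named, with each barrier counted from the reactant at its lowest located minimum. For this saddle point the calculation gives a 40.3 kcal/mol barrier in electronic energy above the reactant at its lowest located minimum at ωB97M-V/def2-TZVP//B3LYP-D3(BJ)/def2-SVP in the gas phase. Against that number, the blind forecast of 33.0 kcal/mol for the barrier in electronic energy above the reactant at its lowest located minimum at ωB97M-V/def2-TZVP//B3LYP-D3(BJ)/def2-SVP in the gas phase came out 7.3 kcal/mol too low.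

The two minima come next, with a reaction energy of -1.3 kcal/mol in electronic energy between the separate, relaxed molecules of the two sides at ωB97M-V/def2-TZVP//B3LYP-D3(BJ)/def2-SVP in the gas phase. The blind forecast of -4.0 kcal/mol for the reaction energy in electronic energy between the separate, relaxed molecules of the two sides at ωB97M-V/def2-TZVP//B3LYP-D3(BJ)/def2-SVP in the gas phase came out 2.7 kcal/mol too low.

What do other levels make of the same geometries? Side by side, the barrier in electronic energy above the reactant at its lowest located minimum in the gas phase, always with the saddle point and the minima on both sides as optimised at B3LYP-D3(BJ)/def2-SVP, comes to 36.2 kcal/mol at B3LYP-D3(BJ)/def2-SVP, 34.1 kcal/mol at PBE0-D3(BJ)/def2-SVP, 35.3 kcal/mol at PBE0-D3(BJ)/def2-TZVP, 40.1 kcal/mol at ωB97X-D/def2-TZVP and 40.3 kcal/mol at ωB97M-V/def2-TZVP. Each can be set against the geometry's own level. In electronic energy in the gas phase, the change from B3LYP-D3(BJ)/def2-SVP to PBE0-D3(BJ)/def2-SVP//B3LYP-D3(BJ)/def2-SVP lowers the barrier, counted from the reactant at its lowest located minimum, by 2.0 kcal/mol. In electronic energy in the gas phase, the change from B3LYP-D3(BJ)/def2-SVP to PBE0-D3(BJ)/def2-TZVP//B3LYP-D3(BJ)/def2-SVP moves the barrier, counted from the reactant at its lowest located minimum, by 0.9 kcal/mol, which counts as about the same. In electronic energy in the gas phase, the change from B3LYP-D3(BJ)/def2-SVP to ωB97X-D/def2-TZVP//B3LYP-D3(BJ)/def2-SVP raises the barrier, counted from the reactant at its lowest located minimum, by 4.0 kcal/mol.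

What does a surrounding medium do to the number? Going from the gas phase to a conductor-like polarizable continuum model of toluene at B3LYP-D3(BJ)/def2-SVP, in electronic energy, moves the barrier, counted from the reactant at its lowest located minimum, by 0.1 kcal/mol, which counts as about the same. Going from the gas phase to the SMD (solvation model based on density) continuum model of toluene at B3LYP-D3(BJ)/def2-SVP, in electronic energy, moves the barrier, counted from the reactant at its lowest located minimum, by 0.0 kcal/mol, which counts as about the same. For the second solvent, going from the gas phase to a conductor-like polarizable continuum model of acetonitrile at B3LYP-D3(BJ)/def2-SVP, in electronic energy, moves the barrier, counted from the reactant at its lowest located minimum, by 0.1 kcal/mol, which counts as about the same. Going from the gas phase to the SMD (solvation model based on density) continuum model of acetonitrile at B3LYP-D3(BJ)/def2-SVP, in electronic energy, moves the barrier, counted from the reactant at its lowest located minimum, by 0.0 kcal/mol, which counts as about the same.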